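Look at the step as drawn, and start with what sits on the reacting atoms: `C1C[N+:7]([O-:5])=[CH:9]C1.CC[N:1]=[C:8]=[S:6]>>CC/[N:1]=[C:8]1\[C@H:9]2CCC[N:7]2[O:5][S:6]1`. What do you see on the left? C9 carries one hydrogen and a ring carbon, and it is double-bonded to N7. N7 bears a positive formal charge and O5, which carries a negative one. C9 and N7 both belong to a five-membered ring. And the other partner? C8 stands between N1 and S6, double-bonded to each, and N1 carries an ethyl group. Which bonds must form? There are two: C9-C8 and O5-S6. C9-N7 drops to a single bond, C8-S6 drops to a single bond, and a new five-membered ring closes through C8, C9, N7, O5 and S6.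

As drawn, from left to right, this step is a 1,3-dipolar cycloaddition of a nitrone to an isothiocyanate. This way round at the carbon-sulfur double bond is one of several ways in which these two partners could add: at either double bond of the isothiocyanate group, and either way round at each; calculation alone does not settle which way such partners take in an experiment.

The saddle point and the minima on both sides were optimised at B3LYP-D3(BJ)/def2-SVP, and every other level here is a single point on those geometries. The level is B3LYP-D3(BJ)/def2-SVP in the gas phase, the energies are given in electronic energy and a barrier is counted from the separated molecules, unless something else is named. So how high is the barrier, and how far does that number differ from level to level? You start from a barrier that comes to 21.3 kcal/mol in electronic energy above the separated molecules at B3LYP-D3(BJ)/def2-SVP in the gas phase. Beside it stands a reaction energy of 7.1 kcal/mol in electronic energy between the separate, relaxed molecules of the two sides at B3LYP-D3(BJ)/def2-SVP in the gas phase.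

Take the basis sets next. What does B3LYP-D3(BJ)/6-31G(d) give? The calculation finds a barrier that comes to 20.6 kcal/mol in electronic energy above the separated molecules at B3LYP-D3(BJ)/6-31G(d)//B3LYP-D3(BJ)/def2-SVP in the gas phase. With it comes a reaction energy of 4.3 kcal/mol in electronic energy between the separate, relaxed molecules of the two sides at B3LYP-D3(BJ)/6-31G(d)//B3LYP-D3(BJ)/def2-SVP in the gas phase. With B3LYP-D3(BJ)/def2-SVP as the reference, B3LYP-D3(BJ)/6-31G(d)//B3LYP-D3(BJ)/def2-SVP moves the barrier, counted from the separated molecules, by no more than 0.7 kcal/mol, in electronic energy in the gas phase: the two values count as about the same.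

And B3LYP-D3(BJ)/def2-TZVP? Here you meet a barrier that comes to 26.5 kcal/mol in electronic energy above the separated molecules at B3LYP-D3(BJ)/def2-TZVP//B3LYP-D3(BJ)/def2-SVP in the gas phase. The two sides of the step stand at a reaction energy of 8.7 kcal/mol in electronic energy between the separate, relaxed molecules of the two sides at B3LYP-D3(BJ)/def2-TZVP//B3LYP-D3(BJ)/def2-SVP in the gas phase. With B3LYP-D3(BJ)/def2-SVP as the reference, B3LYP-D3(BJ)/def2-TZVP//B3LYP-D3(BJ)/def2-SVP gives a barrier, counted from the separated molecules, that is 5.2 kcal/mol higher, in electronic energy in the gas phase.

Now the remaining two levels, one at a time. What comes out at B3LYP/6-31G(d)? The computed values are a barrier that comes to 29.0 kcal/mol in electronic energy above the separated molecules at B3LYP/6-31G(d)//B3LYP-D3(BJ)/def2-SVP in the gas phase, and then a reaction energy of 12.9 kcal/mol in electronic energy between the separate, relaxed molecules of the two sides at B3LYP/6-31G(d)//B3LYP-D3(BJ)/def2-SVP in the gas phase. With B3LYP-D3(BJ)/def2-SVP as the reference, B3LYP/6-31G(d)//B3LYP-D3(BJ)/def2-SVP gives a barrier, counted from the separated molecules, that is 7.7 kcal/mol higher, in electronic energy in the gas phase.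

Last, what about M06-2X/6-311+G(d,p)? There you have a barrier that comes to 27.3 kcal/mol in electronic energy above the separated molecules at M06-2X/6-311+G(d,p)//B3LYP-D3(BJ)/def2-SVP in the gas phase. Next to that stands a reaction energy of 3.6 kcal/mol in electronic energy between the separate, relaxed molecules of the two sides at M06-2X/6-311+G(d,p)//B3LYP-D3(BJ)/def2-SVP in the gas phase. With B3LYP-D3(BJ)/def2-SVP as the reference, M06-2X/6-311+G(d,p)//B3LYP-D3(BJ)/def2-SVP gives a barrier, counted from the separated molecules, that is 6.0 kcal/mol higher, in electronic energy in the gas phase.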